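Let us draw the diene of the methoxy member on the board, `[CH2:4]=[C:5](C)[C:3](=[CH2:2])OC`, and read what sits on its four carbons. C2 and C4 are bare methylene ends. C3, the neighbour of C2, carries the methoxy group, and C5, the neighbour of C4, carries a methyl group. Across from the diene stands formaldehyde, `[CH2:1]=[O:6]`, with C1 as its carbon and O6 as its oxygen. Its two reacting atoms are different elements, and that gives the two ends of the diene different partners: C2 meets the carbon, C4 meets the oxygen.

The whole step, with its labels, is `CO[C:3]([C:5](C)=[CH2:4])=[CH2:2].[CH2:1]=[O:6]>>CO[C:3]1=[C:5](C)[CH2:4][O:6][CH2:1][CH2:2]1`. Two bonds form, C2-C1 and C4-O6. C3-C5 rises to a double bond. C2-C3 drops to a single bond, C5-C4 drops to a single bond, and C1-O6 drops to a single bond. What comes out is a six-membered ring of five carbons and one oxygen, `COC1=C(C)COCC1`.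

All of this is common to the series. The formaldehyde stays, the methyl group on C5 stays, and one thing varies: the group on C3. The other four dienes are the chloro member, `[CH2:4]=[C:5](C)[C:3](=[CH2:2])Cl`, the ethyl member, `[CH2:4]=[C:5](C)[C:3](=[CH2:2])CC`, the methoxycarbonyl member, `[CH2:4]=[C:5](C)[C:3](=[CH2:2])C(=O)OC`, and the fluoro member, `[CH2:4]=[C:5](C)[C:3](=[CH2:2])F`. We can sort them by the atom that is bonded directly to C3. The methoxy member puts an oxygen there. The chloro and fluoro members put a halogen there. The ethyl and methoxycarbonyl members put a carbon there: in the ethyl group it is a methylene carbon carrying a methyl, and in the methoxycarbonyl group it is a carbon double-bonded to one oxygen and joined to a methoxy oxygen. Wherever the group comes from, it stands on the neighbour of C2, the end that meets C1, while the neighbour of C4, the end that meets O6, keeps its methyl.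

What is open, then? How high is the barrier for each group on C3? Do the chloro and fluoro members, with their shared kind of atom, stand side by side? Which other quantity moves from member to member, and which of the two new bonds has come further at the transition state?

We need a common footing for the energies. Energies are given in electronic energy at ωB97M-V/def2-TZVP//B3LYP-D3(BJ)/def2-SVP in the gas phase, unless something else is named, and a barrier is counted from the separated molecules.

We begin with the methoxy and chloro members, where the barrier in electronic energy above the separated molecules at ωB97M-V/def2-TZVP//B3LYP-D3(BJ)/def2-SVP in the gas phase for the methoxy member, 21.1 kcal/mol, and that for the chloro member, 21.8 kcal/mol, are about the same. Turning to the methoxycarbonyl and fluoro members, the barrier in electronic energy above the separated molecules at ωB97M-V/def2-TZVP//B3LYP-D3(BJ)/def2-SVP in the gas phase for the methoxycarbonyl member, 21.8 kcal/mol, and that for the fluoro member, 22.2 kcal/mol, are about the same. That leaves the ethyl member, for which the calculation has a barrier for the ethyl member of 22.6 kcal/mol in electronic energy above the separated molecules at ωB97M-V/def2-TZVP//B3LYP-D3(BJ)/def2-SVP in the gas phase. The series as a whole spans a range of 1.5 kcal/mol between the lowest and the highest value of the barrier in electronic energy above the separated molecules at ωB97M-V/def2-TZVP//B3LYP-D3(BJ)/def2-SVP in the gas phase in the series.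

Now we leave the barrier and look at the two ends of the step. In every product the varied group stays on C3, which now carries the ring double bond to C5. How much energy separates the two sides for each group? Across the five members, in rising order of the reaction energy in electronic energy between the separate, relaxed molecules of the two sides at ωB97M-V/def2-TZVP//B3LYP-D3(BJ)/def2-SVP in the gas phase: the methoxycarbonyl member, -36.8 kcal/mol; the chloro member, -34.4 kcal/mol; the ethyl member, -32.4 kcal/mol, and the fluoro member, -32.2 kcal/mol, about the same; the methoxy member, -28.8 kcal/mol.

Next comes the transition state itself. The drawing leaves open how evenly the two new bonds form, and we want a measure for that. By bond order is meant the Wiberg bond order in the IAO basis, at B3LYP-D3(BJ)/def2-SVP. How evenly do the bonds change from member to member? Set side by side, in rising order of the synchronicity at the transition state: the methoxy member, 0.64; the chloro member, 0.76, and the fluoro member, 0.76, and the ethyl member, 0.79, and the methoxycarbonyl member, 0.81, about the same.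

Let us take the methoxy member and look at its two new bonds one at a time. At the transition state of the methoxy member, C4-O6 is less advanced than C2-C1. In numbers, C2-C1 has covered 55% of the way to its product bond order at the transition state of the methoxy member, and C4-O6 has covered 26% of the way to its product bond order. Where does that place the saddle point on the way to the ring? The transition state of the methoxy member is central.

Beside it on the board we put the methoxycarbonyl member, with its carbon on C3. Here C2-C1 has covered 47% of the way to its product bond order at the transition state of the methoxycarbonyl member, and C4-O6 has covered 31% of the way to its product bond order. The transition state of the methoxycarbonyl member is early.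

What of the two halogens, which we grouped from the drawing? For these two, the transition state of the chloro member is early, and the transition state of the fluoro member is central. We finish with the ethyl group on C3, where the transition state of the ethyl member is central.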